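Question: what does the barrier of the rearrangement `Cl[C:5](=[CH2:9])[CH2:2][CH2:6][C:7](Cl)=[CH2:8]>>Cl[C:5]([CH2:9][CH2:8][C:7](Cl)=[CH2:6])=[CH2:2]` amount to, and how does the figure depend on the way it is quoted?

As drawn, `C=C(Cl)CCC(=C)Cl` is a chain of six carbon atoms. C5 and C7 each bear a chlorine atom and a terminal methylene group, C9 and C8. C2 and C6 are the two methylene carbons in the middle. C9-C8 forms and C2-C6 breaks. C5-C2 and C6-C7 rise to double bonds, while C9-C5 and C7-C8 drop to single bonds. The product is the same compound with its labels permuted, and the reacting atoms form a ring of six atoms at a boat-shaped transition state.

The forecaster reasoned that identical compounds on both sides should leave the reaction without any driving force. The forecaster argued that the chlorine atoms would stabilise the two allyl-like parts somewhat and would thereby reduce the barrier. It reasoned that the boat shape would cost extra repulsion compared with a chair, and that reaching the folded shape from the extended chain would add a small cost.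

The convention comes next: barriers are counted from the reactant at its lowest located minimum; unless something else is named they are given in electronic energy, in the gas phase, at ωB97M-V/def2-TZVP//B3LYP-D3(BJ)/def2-SVP. The saddle point stands for a 46.1 kcal/mol barrier in electronic energy above the reactant at its lowest located minimum at ωB97M-V/def2-TZVP//B3LYP-D3(BJ)/def2-SVP in the gas phase. On the height of the climb, the blind forecast of 40.0 kcal/mol for the barrier in electronic energy above the reactant at its lowest located minimum at ωB97M-V/def2-TZVP//B3LYP-D3(BJ)/def2-SVP in the gas phase came out 6.1 kcal/mol too low. The blind forecast of 0.0 kcal/mol for the reaction energy in electronic energy between the separate, relaxed molecules of the two sides at ωB97M-V/def2-TZVP//B3LYP-D3(BJ)/def2-SVP in the gas phase came out exactly right, which counts as a hit.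

Now the kind of energy. With vibrations included, going from electronic energy to electronic energy with zero-point energy at B3LYP-D3(BJ)/def2-SVP in the gas phase lowers the barrier, counted from the reactant at its lowest located minimum, by 1.4 kcal/mol. As for the enthalpy, going from electronic energy to enthalpy at B3LYP-D3(BJ)/def2-SVP in the gas phase lowers the barrier, counted from the reactant at its lowest located minimum, by 1.9 kcal/mol. The calculation then finds a 46.0 kcal/mol barrier in free energy (harmonic, 1 atm) above the reactant at its lowest located minimum at ωB97M-V/def2-TZVP//B3LYP-D3(BJ)/def2-SVP in the gas phase. In the treatment of low modes after Grimme, the entropy of each vibration lies between that of a harmonic oscillator and that of a free rotor, closer to the rotor the softer the vibration, while zero-point energy and enthalpy stay harmonic. Treated that way, the step has a 45.5 kcal/mol barrier in free energy (low modes after Grimme, 1 atm) above the reactant at its lowest located minimum at ωB97M-V/def2-TZVP//B3LYP-D3(BJ)/def2-SVP in the gas phase. At the other standard state the harmonic value is a 46.0 kcal/mol barrier in free energy (harmonic, 1 M) above the reactant at its lowest located minimum at ωB97M-V/def2-TZVP//B3LYP-D3(BJ)/def2-SVP in the gas phase.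

Now the level of theory: keeping the structures of the saddle point and of the minima on both sides as B3LYP-D3(BJ)/def2-SVP gave them, the barrier in electronic energy above the reactant at its lowest located minimum in the gas phase is 40.1 kcal/mol at B3LYP-D3(BJ)/def2-SVP, 42.6 kcal/mol at B3LYP/6-31G(d), 43.9 kcal/mol at M06-2X/6-31G(d), 46.4 kcal/mol at ωB97X-D/def2-TZVP and 46.1 kcal/mol at ωB97M-V/def2-TZVP. As for the medium, going from the gas phase to the SMD (solvation model based on density) continuum model of toluene at B3LYP-D3(BJ)/def2-SVP, in electronic energy, moves the barrier, counted from the reactant at its lowest located minimum, by 0.6 kcal/mol, which counts as about the same. In the other solvent, going from the gas phase to the SMD (solvation model based on density) continuum model of acetonitrile at B3LYP-D3(BJ)/def2-SVP, in electronic energy, lowers the barrier, counted from the reactant at its lowest located minimum, by 1.6 kcal/mol.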